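What does it cost this aryl radical to close onto its own allyl group? I write the step down: `c1(c(F)ccc([c:7]1)F)N(C[CH:5]=[CH2:9])C(=O)N[C@@H](c1ccccc1)C>>c1cccc([C@@H](C)NC(N2C[CH:5][CH2:9][c:7]3c2c(F)ccc3F)=O)c1`. I take the labels one at a time. C7 is the radical carbon of the fluorinated benzene ring. One ring neighbour of C7 bears the urea nitrogen. The other ring neighbour bears a fluorine. The carbon on the other side of the nitrogen-bearing one bears a second fluorine. That nitrogen also holds the allyl group, through a methylene linked to C5. The double bond joins C5 to C9, and C9 is the terminal methylene. The other urea nitrogen bears a stereocentre with a methyl and a phenyl group, and I leave it aside. The step is a closure of a six-membered ring by an aryl radical onto an allyl group. One bond forms: C9-C7. No bond breaks as drawn. C9-C5 turns into a single bond, and C5 carries the radical in the product. Now the geometry. How far apart are C7 and C9 at the transition state, and how long is C9-C5 there? The optimised saddle point shows C9-C7 at 2.37 Å in the transition state and C9-C5 at 1.34 Å at the saddle point. For comparison I take C9-C5 at 1.33 Å at the path's start. The new ring has a C9-C7 length of 1.51 Å at the end of the path and C9-C5 at 1.49 Å at the end of the path. Next I need an energy, and I fix its terms: gas-phase free energy (298 K and 1 atm, Grimme's treatment of low modes) is meant, measured from the starting minimum. Behind the energies and coordinates stands a neural network potential, OrbMol v2. How high is the climb? The calculation shows a barrier of 1.8 kcal/mol. And where does the step end? I write down a reaction energy of -40.8 kcal/mol, between the path's two minima. One initial conformer underlies the barrier. The potential was built to copy ωB97M-V/def2-TZVPD.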